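`C/[CH:4]=[N+:7](/C)[O-:5].C[C:2]#[C:8]Br`

Five atoms carry the whole change: C4, N7 and O5 of `C/[CH:4]=[N+:7](/C)[O-:5]`, and C2 and C8 of `C[C:2]#[C:8]Br`. At the saddle point these reacting atoms form a ring of five atoms. The complete step is `C/[CH:4]=[N+:7](/C)[O-:5].C[C:2]#[C:8]Br>>C[C@H:4]1[N:7](C)[O:5][C:2](C)=[C:8]1Br`.

What has to happen around that ring? C4 is bonded to N7, and N7 to O5, so the first molecule offers a chain of three atoms with C4 and O5 as its ends. C2 and C8 are joined by a triple bond; C2 bears a methyl group and C8 bears the bromine atom. C4-C8 forms and O5-C2 forms, two new bonds. C4-N7 drops to a single bond, and C8-C2 keeps only a double bond in the product `C[C:2]1=[C:8](Br)[C@@H:4](C)[N:7](C)[O:5]1`. In that product the bromine atom stands on the ring carbon next to C4, and the methyl group on the ring carbon next to O5.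

Where do the geometries come from, and how are the energies counted? The saddle point and the minima on both sides were optimised at one level, and every other level is a single point on those geometries. For everything below, the level is B3LYP-D3(BJ)/def2-SVP in the gas phase and the energies are given in electronic energy, unless something else is named; a barrier is counted from the separated molecules.

How high is the climb from the two free molecules to this saddle point, and how does the answer depend on the level that is named with it? The shifts come before the barriers themselves.

What belongs to the dispersion term alone? Here the calculation can separate it: at B3LYP-D3(BJ)/def2-SVP, in electronic energy, the D3(BJ) dispersion term lowers the barrier, counted from the separated molecules, by 8.2 kcal/mol.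

What does the other basis set do while the name of the method stays as it is? On the same geometries, in electronic energy in the gas phase, the change from B3LYP-D3(BJ)/def2-SVP to B3LYP-D3(BJ)/def2-TZVP//B3LYP-D3(BJ)/def2-SVP raises the barrier, counted from the separated molecules, by 4.5 kcal/mol.

What happens on going to the next level by name? For this same step, in electronic energy in the gas phase, the change from B3LYP-D3(BJ)/def2-SVP to M06-2X/6-31G(d)//B3LYP-D3(BJ)/def2-SVP raises the barrier, counted from the separated molecules, by 1.9 kcal/mol.

And the remaining level? There, in electronic energy in the gas phase, the change from B3LYP-D3(BJ)/def2-SVP to ωB97X-D/def2-SVP//B3LYP-D3(BJ)/def2-SVP raises the barrier, counted from the separated molecules, by 3.5 kcal/mol.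

Which barriers stand behind these shifts? The starting value is a barrier of 8.0 kcal/mol in electronic energy above the separated molecules at B3LYP-D3(BJ)/def2-SVP in the gas phase. Leaving out the dispersion term gives a barrier of 16.1 kcal/mol in electronic energy above the separated molecules at B3LYP/def2-SVP//B3LYP-D3(BJ)/def2-SVP in the gas phase. Next in the order of names comes a barrier of 12.5 kcal/mol in electronic energy above the separated molecules at B3LYP-D3(BJ)/def2-TZVP//B3LYP-D3(BJ)/def2-SVP in the gas phase. Then comes a barrier of 9.9 kcal/mol in electronic energy above the separated molecules at M06-2X/6-31G(d)//B3LYP-D3(BJ)/def2-SVP in the gas phase. The list closes with a barrier of 11.5 kcal/mol in electronic energy above the separated molecules at ωB97X-D/def2-SVP//B3LYP-D3(BJ)/def2-SVP in the gas phase.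

What does the step give back once both bonds are closed? At the geometry's own level the calculation finds a -53.8 kcal/mol reaction energy in electronic energy between the separate, relaxed molecules of the two sides at B3LYP-D3(BJ)/def2-SVP in the gas phase. On the same geometries come a -46.0 kcal/mol reaction energy in electronic energy between the separate, relaxed molecules of the two sides at B3LYP/def2-SVP//B3LYP-D3(BJ)/def2-SVP in the gas phase and a -47.0 kcal/mol reaction energy in electronic energy between the separate, relaxed molecules of the two sides at B3LYP-D3(BJ)/def2-TZVP//B3LYP-D3(BJ)/def2-SVP in the gas phase. The other two levels yield a -60.2 kcal/mol reaction energy in electronic energy between the separate, relaxed molecules of the two sides at M06-2X/6-31G(d)//B3LYP-D3(BJ)/def2-SVP in the gas phase and a -58.1 kcal/mol reaction energy in electronic energy between the separate, relaxed molecules of the two sides at ωB97X-D/def2-SVP//B3LYP-D3(BJ)/def2-SVP in the gas phase.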